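`COC[C@@H:7]1[CH:2]=[C:5](C)[O:9]1>>COC/[CH:7]=[CH:2]/[C:5](C)=[O:9]`

`C[C:5]1=[CH:2][C@@H:7](c2ccncc2)[O:9]1>>C[C:5](/[CH:2]=[CH:7]/c1ccncc1)=[O:9]`

As drawn, from left to right, either reaction is a four-electron ring opening of a 2H-oxete.

Common to both reactions is the core: each reactant holds a four-membered ring of three carbon atoms and one oxygen atom, with one carbon-carbon double bond in it. The atoms of that ring carry the same labels in the two members. C5 bears a methyl group and is bonded to O9 and, by the double bond, to C2; C2 bears one hydrogen; C7 stands between C2 and O9 in the ring and is a stereocentre with one hydrogen. In both members O9-C7 breaks, and the ring opens there. O9-C5 rises to a double bond, C2-C7 rises to a double bond, and C5-C2 drops to a single bond. No new bond joins atoms that were unbonded in the reactant. The one group that is changed sits directly on C7, an atom that loses a bond: in the methoxymethyl member it is a methylene carbon bearing a methoxy oxygen, in the 4-pyridyl member a six-membered nitrogen ring attached at the carbon opposite the nitrogen. Each product is an open-chain methyl ketone with its carbonyl carbon at C5, and the group on C7 stands trans to that carbonyl across the C2-C7 double bond.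

Either member's barrier starts from the reactant at its lowest located minimum; no lower barrier is named where the two lie within 1.0 kcal/mol; the geometries come from the gas phase for both media; all barriers here are electronic energies from one level, B3LYP-D3(BJ)/def2-SVP. The methoxymethyl member comes to a barrier of 22.3 kcal/mol in the gas phase, the 4-pyridyl member to one of 19.9 kcal/mol; between the two lies a gap of 2.4 kcal/mol, the 4-pyridyl member being the lower. In a conductor-like polarizable continuum model of acetonitrile, the methoxymethyl member has a barrier of 21.0 kcal/mol and the 4-pyridyl member one of 19.0 kcal/mol; between the two lies a gap of 2.0 kcal/mol, the 4-pyridyl member being the lower. Set against the gas phase, the conductor-like model of acetonitrile moves the methoxymethyl member's barrier by -1.3 kcal/mol and the 4-pyridyl member's by -0.9 kcal/mol: the gap (the 4-pyridyl member's barrier less the methoxymethyl member's) goes from -2.4 kcal/mol to -2.0 kcal/mol and so moves by 0.4 kcal/mol. Among 368 counted pairs that 264 reactions of the class form, barriers move by 1.8 kcal/mol in the median, gaps by 0.4 kcal/mol, each taken without its sign; in eight of ten pairs the gap moves by 0.9 kcal/mol at most; the order that is called in the gas phase, in 296 pairs, stands in the conductor-like model of acetonitrile in 287, is turned round in none and is too close to call in 9; this pair is among those counted. For a further pair of this class, carry the gap over from the gas phase to the conductor-like model of acetonitrile unchanged and allow 0.9 kcal/mol, which covers eight cases of ten; a barrier by itself moves by 1.8 kcal/mol in the median, at least twice as far as a gap (0.4 kcal/mol); what is counted is what the change of medium does to a pair's gap, not the error of the continuum model. With 0.4 kcal/mol, the move of this pair's gap lies within the allowance of 0.9 kcal/mol; the order of the two holds, with the 4-pyridyl member the lower in the gas phase as in the conductor-like model of acetonitrile.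

How often such an estimate holds was counted on some computed cases of the class; for further cases it may hold less often.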